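Start with what sits on the reacting atoms. In the nitrone `C1CC1[N+:4](=[CH2:5])[O-:2]`, C5 bears two hydrogens, and N4 bears the cyclopropyl group and O2. In `CCOC(=O)C[C:3]#[CH:6]`, C6 is the end of the triple bond and bears one hydrogen. C3 bears a methylene group, and the ethyl ester stands on that methylene. The whole step as drawn is `C1CC1[N+:4](=[CH2:5])[O-:2].CCOC(=O)C[C:3]#[CH:6]>>CCOC(=O)C[C:3]1=[CH:6][CH2:5][N:4](C2CC2)[O:2]1`. As drawn, from left to right, this step is a 1,3-dipolar cycloaddition of a nitrone to an alkyne. The new bonds are C5-C6 and O2-C3, C5-N4 drops to a single bond, and C3-C6 drops to a double bond. The product carries a five-membered ring.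

The forecaster reasoned that the unsubstituted C5 would leave the nitrone fairly reactive. The forecaster judged that an ester one methylene away from C3 would activate the triple bond only weakly. A barrier in the range of nitrones adding to simple alkynes was therefore expected. The forecaster reasoned that the reaction energy should be strongly negative, with two pi bonds traded for two sigma bonds.

How high is the barrier? Here the level is ωB97M-V/def2-TZVP//B3LYP-D3(BJ)/def2-SVP in the gas phase, energies are told in electronic energy and a barrier is measured from the separated molecules, save where something else is named. The calculation gives a barrier of 10.8 kcal/mol above the separated molecules, in electronic energy at ωB97M-V/def2-TZVP//B3LYP-D3(BJ)/def2-SVP in the gas phase. The blind forecast of 15.0 kcal/mol for the barrier in electronic energy above the separated molecules at ωB97M-V/def2-TZVP//B3LYP-D3(BJ)/def2-SVP in the gas phase came out 4.2 kcal/mol too high.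

Start the count at the complex that the two partners form, and the step has a barrier of 19.3 kcal/mol above the complex of the two partners, in electronic energy at ωB97M-V/def2-TZVP//B3LYP-D3(BJ)/def2-SVP in the gas phase.

Now keep the geometries and change the method. Keeping the structures of the saddle point and of the minima on both sides as B3LYP-D3(BJ)/def2-SVP gave them, the barrier in electronic energy above the separated molecules in the gas phase is 4.8 kcal/mol at B3LYP-D3(BJ)/def2-SVP, 12.6 kcal/mol at B3LYP/6-31G(d), 3.7 kcal/mol at PBE0-D3(BJ)/def2-SVP, 8.4 kcal/mol at PBE0-D3(BJ)/def2-TZVP and 10.8 kcal/mol at ωB97M-V/def2-TZVP. Set against the method that made the geometries, in electronic energy in the gas phase, the change from B3LYP-D3(BJ)/def2-SVP to B3LYP/6-31G(d)//B3LYP-D3(BJ)/def2-SVP raises the barrier, counted from the separated molecules, by 7.8 kcal/mol. In the same comparison, in electronic energy in the gas phase, the change from B3LYP-D3(BJ)/def2-SVP to PBE0-D3(BJ)/def2-SVP//B3LYP-D3(BJ)/def2-SVP lowers the barrier, counted from the separated molecules, by 1.1 kcal/mol, and in electronic energy in the gas phase, the change from B3LYP-D3(BJ)/def2-SVP to PBE0-D3(BJ)/def2-TZVP//B3LYP-D3(BJ)/def2-SVP raises the barrier, counted from the separated molecules, by 3.6 kcal/mol.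

The surrounding medium comes last. Going from the gas phase to a conductor-like polarizable continuum model of toluene at B3LYP-D3(BJ)/def2-SVP, in electronic energy, raises the barrier, counted from the separated molecules, by 2.5 kcal/mol, and going from the gas phase to the SMD (solvation model based on density) continuum model of toluene at B3LYP-D3(BJ)/def2-SVP, in electronic energy, raises the barrier, counted from the separated molecules, by 2.4 kcal/mol. Going from the gas phase to a conductor-like polarizable continuum model of acetonitrile at B3LYP-D3(BJ)/def2-SVP, in electronic energy, raises the barrier, counted from the separated molecules, by 4.6 kcal/mol, and going from the gas phase to the SMD (solvation model based on density) continuum model of acetonitrile at B3LYP-D3(BJ)/def2-SVP, in electronic energy, raises the barrier, counted from the separated molecules, by 3.9 kcal/mol.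

Now for where the step leads. The path shows a -40.6 kcal/mol reaction energy between the minima at the two ends of the path, in electronic energy at B3LYP-D3(BJ)/def2-SVP in the gas phase. It also shows a -43.1 kcal/mol reaction energy between the minima at the two ends of the path, in electronic energy at ωB97M-V/def2-TZVP//B3LYP-D3(BJ)/def2-SVP in the gas phase. The step has a -54.6 kcal/mol reaction energy between the separate, relaxed molecules of the two sides, in electronic energy at ωB97M-V/def2-TZVP//B3LYP-D3(BJ)/def2-SVP in the gas phase. The blind forecast of -42.0 kcal/mol for the reaction energy in electronic energy between the separate, relaxed molecules of the two sides at ωB97M-V/def2-TZVP//B3LYP-D3(BJ)/def2-SVP in the gas phase came out 12.6 kcal/mol too high.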